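A: What does the one new bond in this step cost? The step as drawn: `c1cc(OC)c[c:1]c1N(C(=O)c1nc(sc1)C#C)C[CH:2]=[CH2:8]>>n1c(C#C)scc1C(=O)N1c2ccc(OC)c[c:1]2[CH2:8][CH:2]C1`

B: Which bonds change, reading only the drawing?

A: One bond forms, C8-C1. C2-C8 drops to a single bond. As drawn, no bond breaks.

B: What sits on the reacting atoms?

A: C1 is the radical carbon of the aryl ring, next to the ring carbon that bears the amide nitrogen. A methoxy group stands para to that nitrogen. C8 is the terminal methylene of the allyl group on the same nitrogen, and C2 is the inner alkene carbon of that group. In the product, C2 carries the radical.

B: And the thiazole ring with its ethynyl group?

A: It is attached to the amide carbonyl. As drawn, none of its bonds forms or breaks. The step is an attack of an aryl radical on an allyl group that closes a six-membered ring.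

B: How far apart are C8 and C1 in the transition state, and how long is C2-C8 there?

A: The optimised structure has C8-C1 measuring 2.34 Å at the saddle point, with C2-C8 at 1.34 Å in the transition state.

B: What do these bonds look like on either side?

A: The reactant has a C2-C8 distance of 1.32 Å at the start of the path. The product has a C8-C1 length of 1.51 Å in the path's last minimum, with a C2-C8 length of 1.49 Å at the end of the path.

B: Then back to my colleague's opening question: how large is the barrier?

A: For the energies, the zero is the reactant-side minimum, with gas-phase free energy (298 K, 1 atm, low modes after Grimme). The neural network potential OrbMol v2 yielded both geometries and energies. The calculation shows a barrier of 5.7 kcal/mol for this step. The barrier comes from a single starting conformer.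

B: And where does the product lie?

A: The step comes out with a reaction energy of -37.7 kcal/mol between the path's two minima. The potential aims to copy ωB97M-V/def2-TZVPD.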